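I look at the step.

`[Pd+:5](<-[OH:6][B-:1](O)(O)[c:3]1ccc(F)cc1)(<-[P:2](c1ccccc1)(c1ccccc1)c1ccccc1)[c:4]1c2n(nc1)c(NCc1cnccc1)cc(SC)n2>>[Pd:5](<-[P:2](c1ccccc1)(c1ccccc1)c1ccccc1)([c:3]1ccc(cc1)F)([c:4]1cnn2c(NCc3cccnc3)cc(SC)nc12)<-[OH:6][B:1](O)O`

I begin at the fluorine. It sits para to C3 on a benzene ring. C3 carries B1, which bears a negative charge. B1 also holds two hydroxyl groups and O6. O6 gives both its electrons to Pd5, the cationic metal. The drawing leaves it out, but C3 bridges B1 and Pd5 from the start. P2 belongs to triphenylphosphine. C4 sits in the five-membered ring of a fused pair. Its six-membered partner carries a methylthio group and an amine, and a methylene leads from that amine to a pyridine. What happens here is a transmetalation from boron to palladium. Pd5-C3 forms and C3-B1 breaks. This is a single step of the cycle, from a complex taken as already formed. I take the forecast first, then the numbers. OrbMol v2 (a neural network potential) yielded both energies and geometries.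

The forecaster read palladium as a square-planar cation, with P2 opposite the open site that C3 already touched. The ring through Pd5, O6, B1 and C3 looked preorganised, and the electron-rich borate carbon had only to slide onto the electrophilic metal. Ring strain and entry opposite a strongly donating phosphine seemed to add some cost, and the fluorine seemed to change little. Charge neutralisation in the gas phase promised a strong drive, and the forecaster settled on a modest barrier. The saddle point was pictured as structurally midway, with B1 flattening and its bond to C3 moderately stretched. The neutral diaryl product, with boric acid weakly held through O6, looked clearly exothermic.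

Barriers count from the starting minimum, in gas-phase electronic energy, if nothing else is said. I find a barrier of 12.1 kcal/mol in electronic energy. A single initial conformer underlies the barrier. I also get a barrier of 12.0 kcal/mol in free energy at 298 K, low modes after Grimme. The guess of 10.0 kcal/mol for the barrier in electronic energy came out 2.1 kcal/mol too low. Counted from the start, the final form is 5.0 kcal/mol lower in electronic energy. In free energy at 298 K the end lies at -5.4 kcal/mol against the start. That leaves a return barrier of 17.1 kcal/mol in electronic energy. The guess for the end minus the start in electronic energy, -15.0 kcal/mol, turned out 10.0 kcal/mol too low. The potential was fitted to ωB97M-V in def2-TZVPD.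

Now the atoms. At the saddle point C3 stands opposite P2, and O6 opposite C4. The angle P2-Pd5-C3 is 177° at the saddle point and 177° in the form it reaches. Pd5-C3 reads 2.15 Å at the transition state, against 2.30 Å in the form it leaves and 2.02 Å in the form it reaches. For the forming bond at the saddle point the forecast stood at 2.26 Å, 0.11 Å too long. C3-B1 is 1.66 Å in the form it leaves and 1.97 Å in the transition structure. For the breaking bond at the saddle point the guess stood at 1.85 Å, 0.12 Å too short. The sum of the three oxygen-boron-oxygen angles at B1 moves from 329° through 341° in the transition structure to 360°. The angle C3-Pd5-O6 passes from 71° through 79° at the saddle point to 87°. Pd5-P2 is 2.24 Å in the form it leaves, 2.30 Å at the transition state and 2.39 Å in the form it reaches. Pd5-C4 is 1.97 Å at all three points.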